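Look at the groups first: one reacting carbon carries an ethyl group and a doubly bonded oxygen, the other reacting carbon carries a phenyl group, and two nitrogens stand between them: `CC[C:8](=[O:6])[N-:3][N+:7]#[C:9]c1ccccc1>>CC[c:8]1[o:6][c:9](-c2ccccc2)[n:7][n:3]1`. As drawn, from left to right, this step is a ring closure of an N-acyl nitrile imine to a 1,3,4-oxadiazole. The reactant `CC[C:8](=[O:6])[N-:3][N+:7]#[C:9]c1ccccc1` is one open chain, a single molecule with no partner. Read from the left, an ethyl group is joined to C8, and C8 bears O6 through a double bond. C8 is also bonded to N3, which carries the formal negative charge. N3 is bonded to N7, which carries the formal positive charge, and N7 is joined to C9 by a triple bond. C9 ends the chain and bears the phenyl group. The two formal charges stand on neighbouring nitrogens, and the molecule as a whole is neutral. Neither C8 nor C9 bears a hydrogen, and O6 has no formal charge as drawn. The five atoms O6, C8, N3, N7 and C9 form an unbranched run, with O6 at one end and C9 at the other. One bond forms in this step: C9-O6 joins the two ends of that run, so a ring closes. C8-O6 drops to a single bond. N3-C8 rises to a double bond. C9-N7, a triple bond in the reactant, drops to a double bond. No atom enters or leaves, no hydrogen moves, and the ethyl and phenyl groups stay on the carbons that carry them. The product `CCc1nnc(-c2ccccc2)o1` has a new five-membered ring of one oxygen, two nitrogens and two carbons, with the ethyl group on one ring carbon, the phenyl group on the other, and no formal charge on any atom. Counted from the reactant at its lowest located minimum; in this class one molecule passes through the saddle point; all at B3LYP-D3(BJ)/def2-SVP in the gas phase, the geometries and harmonic frequencies too. The energy that vibrations keep at absolute zero, the zero-point energy, differs between starting point and saddle point: that difference is added. 6.5 kcal/mol in electronic energy, 6.3 kcal/mol with zero-point energy: a correction of -0.2 kcal/mol. 97 reactions of the class are counted: their median correction is -0.4 kcal/mol, and four of five run from -0.5 kcal/mol to -0.3 kcal/mol. What to try on a further reaction of the class: take off 0.4 kcal/mol, allow a margin of 0.1 kcal/mol; at least four cases in five stayed inside that. Here: 6.1 kcal/mol with the median correction, 6.3 kcal/mol by the calculation: 0.2 kcal/mol apart, outside the margin.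

How often such an estimate holds was counted on some computed cases of the class; for further cases it may hold less often.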